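The forecaster's first thought on seeing `CC[NH:5][C:4](=O)[CH3:1]` beside `CC[N:5]=[C:4]=O` and `[CH4:1]` was that a ring of four reacting atoms should be costly to reach. The forecaster reasoned that the hydrogen on nitrogen would have to sit between N5 and C1 where overlap is poor. It reasoned that the methyl carbon has no lone pair and, apart from the carbonyl group that it is leaving, no neighbouring pi system to help it, so that only the new bond to hydrogen could support the weakening carbon-carbon bond. From this the forecaster expected a barrier of the kind it associated with thermal four-centre extrusions of small molecules from carbonyl compounds. For the geometry it expected C4-C1 to be stretched beyond a normal single bond, and it expected C1-H5 to be partly made but long. The forecaster judged that breaking and forming would be about equally advanced, and it guessed a central transition state.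

What can be read off the drawings without any of that? C1-H5 forms, N5-H5 breaks and C4-C1 breaks. The atoms N5, H5, C1 and C4 make up the ring of four at the saddle point. Everything beyond this needs a number, and a number needs its provenance.

The energies at B97-D3/def2-mSVP are electronic energies with zero-point energy in the gas phase, each side as the set optimised it, the molecules of a side together as one complex: the energies and the saddle point come from the data set of Grambow, Pattanaik and Green, which checked that the motion of the imaginary mode fits the bonds that change and reports no path followed down from the saddle point. Ours, at B3LYP-D3(BJ)/def2-SVP on the set's geometries, are the bond orders (Wiberg, IAO basis), the IAO charges and any energy named at that level.

What has to be known about the saddle point itself? The vibrational analysis shows a single imaginary frequency of 1797i cm-1.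

How long is the carbon-carbon bond that breaks? The optimised amide has a C4-C1 distance of 1.53 Å in the reactant. The saddle point has a C4-C1 distance of 2.02 Å at the transition state. On this length, the forecast of 2.15 Å for C4-C1 is 0.13 Å longer than the calculated value and counts as a hit.

Where does the hydrogen stand between its two partners? In the amide there is an N5-H5 distance of 1.01 Å in the reactant. The saddle-point geometry shows an N5-H5 distance of 1.33 Å at the transition state and a C1-H5 distance of 1.39 Å. For comparison, methane on the other side has a C1-H5 distance of 1.10 Å in the products' complex. The blind forecast of 1.50 Å for C1-H5 at the transition state is 0.11 Å longer than the calculated value and counts as a hit.

Lengths say where the atoms are; what do the bond orders say of the bonding? In the four-membered ring one finds C1-H5 with a bond order of 0.36, and the bond order of N5-H5 at the transition state, 0.39, and that of C4-C1, 0.40, are about the same. The fourth side of the ring is N5-C4 with a bond order of 1.52 at the transition state.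

How do these values stand as shares of each bond's whole change? For the new bond, C1-H5 has made 37% of its change in bond order. For the two bonds being given up, N5-H5 has made 58% of its change in bond order, and C4-C1 has made 59% of its change in bond order. By this measure breaking runs ahead of forming, whereas the forecaster had expected the two to be about equally advanced. On average the three forming and breaking bonds stand at 51% of their change in bond order. As to the character of the saddle point: the blind forecast that the transition state would be central holds: this is a central transition state.

What remains to ask is the energy, on both sides. The two sides differ by a reaction energy that comes to 3.4 kcal/mol. The way back has a reverse barrier of 68.3 kcal/mol above the products' complex. In the forward direction the calculation gives a barrier of 71.7 kcal/mol above the reactant. Set against that figure, the blind forecast of 78.0 kcal/mol for the barrier lies 6.3 kcal/mol over the calculated value.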